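Reading `C[Si](C)(C)[N:6]=[N+:5]=[N-:4].C[C:8](C=O)=[CH2:2]>>C[Si](C)(C)[N:6]1[N:5]=[N:4][C@:8](C)(C=O)[CH2:2]1` for the groups: a trimethylsilyl group sits on N6, so the silicon is bonded straight to a reacting atom, and N6 has N5 as its other neighbour. N4, at the other end of the nitrogen chain, bears no substituent. On the alkene, C8 carries a methyl group and a formyl group, while C2 is a plain methylene end with two hydrogens. The formyl carbon is bonded directly to C8, so the carbon-oxygen double bond and the C2-C8 double bond are separated by one single bond. As drawn, from left to right, this step is a 1,3-dipolar cycloaddition of an azide to an alkene.

The azide `C[Si](C)(C)[N:6]=[N+:5]=[N-:4]` brings a chain of three nitrogens, N6, N5 and N4, drawn with a formal positive charge on N5 and a formal negative charge on N4. The alkene `[CH2:2]=[C:8](C)C=O` brings C2 and C8. There are two ways to pair the ends of these two pieces, and the drawn one pairs N6 with C2 and N4 with C8. So two bonds form: N6-C2 forms, joining the silylated nitrogen to the methylene end, and N4-C8 forms, joining the bare nitrogen to the carbon with the methyl and formyl groups. In the same step, N6-N5 drops to a single bond and C2-C8 drops to a single bond. The N5-N4 link is drawn double on both sides. Nothing leaves, and the silyl, methyl and formyl groups stay as drawn.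

What is new in `C[C@@:8]1(C=O)[CH2:2][N:6]([Si](C)(C)C)[N:5]=[N:4]1` is a ring of five atoms, with N6 now bonded to three neighbours and C8 now a stereocentre, drawn as one configuration, and the formal charges are gone.

Both barriers count from the separated molecules, at B3LYP-D3(BJ)/def2-SVP, with geometries and harmonic frequencies of that level, as ideal gases at 298.15 K and 1 atm each; in this class two molecules meet at the saddle point. Added here are the changes in zero-point energy and thermal enthalpy and the entropy term, which is minus the temperature times the change in entropy. 14.6 kcal/mol in electronic energy, 29.3 kcal/mol in free energy: a correction of +14.7 kcal/mol. The entropy term alone comes to +14.2 kcal/mol: at the saddle point two molecules move as one unit, and free motion has turned into vibration. 470 reactions of the class are counted: their median correction is +13.9 kcal/mol, and four of five run from +12.9 kcal/mol to +15.1 kcal/mol; here it lies inside that range. What to try on a further reaction of the class: add 13.9 kcal/mol, allow a margin of 1.2 kcal/mol; at least four cases in five stayed inside that. Here: 28.5 kcal/mol by the sum, 29.3 kcal/mol by the calculation: 0.8 kcal/mol apart, inside the margin.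

How often such an estimate holds was counted on some computed cases of the class; for further cases it may hold less often.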